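At the reactant end of the path, before any bond has started to change, the step stands as `COC(=O)[C:3]1=[CH:2][C@@H:4]2C[C@@H]([N+](=O)[O-])[C@H:1]1[O:8][C:9]2=O>>COC(=O)[C:3]1=[CH:1][C@H]([N+](=O)[O-])C[CH:4]=[CH:2]1.O=[C:9]=[O:8]`. As drawn, from left to right, this step is a retro-Diels-Alder loss of carbon dioxide from the bicyclic adduct of a 2-pyrone and an alkene. The reactant is one molecule with two bridgehead carbons, C1 and C4, joined by three bridges of two atoms each. One bridge is the ring alkene, C2 and C3, with C2-C3 drawn as a double bond. Another is a saturated pair of carbons: a methylene carbon bonded to C4 and a carbon bearing a nitro group, bonded to C1. The remaining bridge is the lactone link, O8 and C9. O8 is bonded to C1, and C9 is bonded to C4 and carries a carbonyl oxygen beside O8. Counted through carbon alone, the skeleton holds a six-membered carbocycle of C1, C3, C2, C4, the methylene carbon and the nitro-bearing carbon. C1, O8, C9, C4, C2 and C3 make up a six-membered ring as well.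

The groups at the reacting atoms can be read off the drawing. C3 carries a methyl ester group and is bonded to C1. C2 carries one hydrogen and is bonded to C4. C1 carries one hydrogen, and its neighbours are C3, O8 and the nitro-bearing carbon. C4 carries one hydrogen, and its neighbours are C2, C9 and the methylene carbon.

Two bonds break in this step. C4-C9 breaks, and the carbonyl carbon is freed from the bridgehead C4. C1-O8 breaks, and the ring oxygen is freed from the bridgehead C1. No new pair of atoms is joined. The remaining changes fall on bonds already present. O8-C9 rises to a double bond. C2-C3 drops to a single bond. C4-C2 rises to a double bond, and C3-C1 rises to a double bond. The product ring keeps the six atoms of the carbocycle and holds two double bonds, joined through C2 and C3. The ester group stays on C3. The nitro-bearing carbon and the methylene carbon are the two saturated ring atoms of this product, and the nitro group stays in place. The other product is carbon dioxide, made of C9, O8 and the carbonyl oxygen.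

A bond's progress is the share made of its change in Wiberg bond order from end to end of the path; the energies, electronic, in the gas phase, at B3LYP-D3(BJ)/def2-SVP, count from the minimum at the reactant end of the path. This step's barrier is 31.8 kcal/mol and its reaction energy -10.8 kcal/mol. The saddle point in numbers: C4-C9 1.83 Å (bond order 0.55) and C1-O8 2.11 Å (bond order 0.30). At the saddle point the two breaking bonds have come 54% of their way on the mean; its class, 246 steps computed alike, has a median of 54%, with eight of ten from 53% to 55%: this step lies at that median. Halved at the median of their reaction energies, -9.5 kcal/mol, these steps show a median of 54% at the saddle points of the more downhill half and of 54% in the other half: within a point of each other: in this class the two halves do not part; this step is of the more downhill half. Beside two other classes computed alike, from the most downhill on, each with its median reaction energy and the median of how far the bonds have come at its saddle points: a 1,3-dipolar cycloaddition of a nitrile imine to a carbonyl group, 66 steps: -43.4 kcal/mol, 26%; this step's class, 246 steps: -9.5 kcal/mol, 54%; a [2+2] cycloreversion of a beta-lactone to a ketene and a carbonyl compound, 167 steps: +25.3 kcal/mol, 62%. Over the steps of this step's class the bond in C4-C9's place is the further along at the saddle point in 0 of every 100, the one in C1-O8's place in 100; in 0 the two are level or no call can be made; in this step C1-O8 is the further along. A next step of this step's class has one point to allow for around the class's median: eight of ten or more of its steps keep within that. On the same geometries the more reliable ωB97M-V/def2-TZVP gives this step a barrier of 38.8 kcal/mol.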